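`CO[C:8]1=[N:3][C@H:6](C(C)(C)C)[CH2:7]1`

Which bonds have to be made and broken among C6, C7, C8 and N3 in `CO[C:8]1=[N:3][C@H:6](C(C)(C)C)[CH2:7]1>>CO[C:8](/[N:3]=[CH:6]/C(C)(C)C)=[CH2:7]`?

The step drawn here, read from left to right, is a four-electron ring opening of a 1-azetine.

What does the reactant hold? It is a ring of four atoms, running C8, N3, C6, C7 and back to C8. The ring has one double bond, between C8 and N3, and the other three ring bonds are single. C8 carries a methoxy group outside the ring and has no hydrogen. N3 carries no substituent. C6 bears a hydrogen and a tert-butyl group, and it is the one stereocentre of the molecule. C7 is a methylene group, bonded to C6 and C8.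

Which bonds change? C7-C6 breaks: this bond joins the methylene carbon to the carbon that bears the tert-butyl group. C8-N3 drops to a single bond. C7-C8 rises to a double bond. N3-C6 rises to a double bond. No atom joins or leaves the molecule and no hydrogen changes place, so reactant and product are isomers.

What is new in the product, `[CH2:7]=[C:8](/[N:3]=[CH:6]/C(C)(C)C)OC`? It is an open chain with two double bonds, linked through N3. One end is a terminal methylene at C7, on a double bond whose other carbon, C8, bears the methoxy group. The other end is an imine carbon, C6, with its hydrogen and tert-butyl group and no stereocentre. That double bond is drawn trans, with C8 and the tert-butyl group on opposite sides.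

The geometries come from B3LYP-D3(BJ)/def2-SVP; the barriers, electronic energies in the gas phase, count from the reactant at its lowest located minimum. This step's barrier reads 33.9 kcal/mol at B3LYP-D3(BJ)/def2-SVP and 32.4 kcal/mol at B3LYP-D3(BJ)/def2-TZVP, a move by -1.5 kcal/mol. In its class, 328 steps computed alike, the same change comes to -1.3 kcal/mol in the median and to between -1.7 kcal/mol and -0.7 kcal/mol in eight of ten: this step lies inside that span. Add the class's median to a barrier at B3LYP-D3(BJ)/def2-SVP: in eight of ten or more of these steps the sum lay within 0.6 kcal/mol of the barrier at B3LYP-D3(BJ)/def2-TZVP; on a next step of the class allow for as much. For this step too the sum came within the allowance: 32.6 kcal/mol, 0.2 kcal/mol from its barrier at B3LYP-D3(BJ)/def2-TZVP.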